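A: The forecaster thought at once of a diene and a terminal alkene tied into one chain. Drawn out, the step is `Br/[C:1](=[CH:7]\CCCC[CH:9]=[CH2:2])[CH:4]=[CH2:3]>>Br[C:1]1=[CH:4][CH2:3][CH2:2][C@@H:9]2CCCC[C@@H:7]21`.
B: Which atoms make up each part?
A: The diene runs C7, C1, C4, C3, with the bromine on C1. The alkene is C9 and C2. Four methylene groups link C7 to C9.
B: And what has to happen to those atoms?
A: Two bonds form, C7-C9 and C3-C2. C1-C4 rises to a double bond, while C7-C1, C4-C3 and C9-C2 each drop to a single bond. The product carries two six-membered rings, and the bromine stays on its alkene carbon.
B: What name goes on the step?
A: As drawn, from left to right, this step is an intramolecular Diels-Alder reaction.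
B: What barrier did the forecaster want from the structures alone?
A: It reasoned that a bromine on an internal carbon would disturb the diene only slightly. The forecaster judged the alkene to be unactivated as well. It expected a barrier like that of a parent hydrocarbon cycloaddition. The chain and the need to bring the diene into shape should add slightly to that.
B: Did the chain enter its thinking on the lengths?
A: The forecaster argued that the chain would hold C7 and C9 near each other. The bond between them should be the shorter of the two at the transition state, and C3-C2 should stay the longer one.
B: And the look of the saddle point overall?
A: The forecaster expected bond formation typical of a pericyclic process, so the transition state should be central, neither early nor late.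
B: Then to the calculation. How high is the climb?
A: Unless something else is named, an energy here is an electronic energy at ωB97M-V/def2-TZVP on geometries from B3LYP-D3(BJ)/def2-SVP in the gas phase and a barrier is counted from the reactant at its lowest located minimum. The calculation gives a 27.0 kcal/mol barrier in electronic energy above the reactant at its lowest located minimum at ωB97M-V/def2-TZVP//B3LYP-D3(BJ)/def2-SVP in the gas phase. The blind forecast of 24.0 kcal/mol for the barrier in electronic energy above the reactant at its lowest located minimum at ωB97M-V/def2-TZVP//B3LYP-D3(BJ)/def2-SVP in the gas phase lies 3.0 kcal/mol under the calculated value.
B: And the whole step, from end to end?
A: Here the computed result is a reaction energy of -44.3 kcal/mol in electronic energy between the reactant and the product, each at its lowest located minimum at ωB97M-V/def2-TZVP//B3LYP-D3(BJ)/def2-SVP in the gas phase.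
B: Now the saddle point. What about the bond between the chain ends, C7-C9?
A: The optimised structure has C7-C9 at 2.35 Å at the transition state. The forecast of 2.15 Å for C7-C9 is 0.20 Å shorter than the calculated value.
B: And the other new bond?
A: The same structure has C3-C2 at 2.22 Å. The forecast of 2.30 Å for C3-C2 is 0.08 Å longer than the calculated value and counts as a hit.
B: Set side by side?
A: C7-C9 at the transition state, 2.35 Å, is longer than C3-C2, 2.22 Å. The blind forecast that C7-C9 would be the shorter of the two does not hold.
B: What lengths do the two bonds have in the product?
A: In the product the calculation has C7-C9 at 1.56 Å at the product end of the path and C3-C2 at 1.54 Å.
B: Does charge shift on the four carbons that bond?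
A: Bond orders are Wiberg bond orders in the IAO basis and charges are IAO charges, at B3LYP-D3(BJ)/def2-SVP. For C7 the computed values are -0.13 e on C7 at the reactant end of the path and -0.13 e on C7 at the transition state. Its partner C9 carries -0.11 e on C9 at the reactant end of the path and -0.12 e on C9 at the transition state. At the other end, C3 has -0.28 e on C3 at the reactant end of the path and -0.25 e on C3 at the transition state. Its partner C2 has -0.30 e on C2 at the reactant end of the path and -0.28 e on C2 at the transition state.
B: How far have the bonds come at the saddle point?
A: The two new bonds show a bond order of 0.30 for C7-C9 and a bond order of 0.37 for C3-C2. Within the diene the calculation has a bond order of 1.34 for C1-C4 and a bond order of 1.51 for C7-C1. Next to them stand a bond order of 1.52 for C4-C3 and a bond order of 1.55 for C9-C2.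
B: And over the path as a whole?
A: Along the path the bonds change in one stage. C7-C9 has made 31% of its change in bond order at the transition state, and C3-C2 has made 37% of its change in bond order. The two forming bonds have made 34% of their change in bond order on average. The blind forecast that the transition state would be central does not hold: the transition state is early.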